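What happens to the barrier of this step, `C[C:3](=O)[CH2:5][C:6](C)=[C:9]=O>>C[C:3](=O)[C:6]1(C)[C:9](=O)[CH2:5]1`, between two kinds of calculation, and what do I allow for on a next step of its kind?

Start with the bonds: C5-C9 and C3-C6 have to form, C5-C3 has to break, and C6-C9 drops to a single bond. A class means here the same pattern of bonds that form, break or change their order, between the same elements; its members are steps of two public data sets, computed anew.

Now let us go through the reactant slowly, atom by atom, because every label matters here. It is an open chain, a ketene joined to a ketone through one methylene group. C9 is the central carbon of the ketene: it bears an oxygen and is double-bonded to C6. C6 carries a methyl group and is bonded to C5, the methylene carbon with its two hydrogens. C5 is bonded in turn to C3, the ketone carbon, which carries its own oxygen and a methyl group. The molecule has no ring.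

Next, take the changes at each end of that chain. C3 travels with its oxygen and its methyl group as one acetyl unit, and its point of attachment changes from C5 to C6. C5 keeps its two hydrogens and gains C9 as a new partner. All of this belongs to one step, and at the saddle point the reacting atoms form a ring of four atoms.

The product is a cyclopropanone, and its new feature is a three-membered ring of C5, C6 and C9. In that ring C9 is the carbonyl carbon, and C6 now bears the methyl group and the acetyl group.

On geometries from B3LYP-D3(BJ)/def2-SVP throughout: electronic energies in the gas phase, with barriers from the minimum at the reactant end of the path.

68.0 kcal/mol at M06-2X/def2-TZVP, 69.4 kcal/mol at ωB97M-V/def2-TZVP: this step's barrier moves by +1.4 kcal/mol between the two.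

Over 256 steps of the class, computed alike, that change has a median of +0.8 kcal/mol; its middle eight tenths run from -0.4 kcal/mol to +2.1 kcal/mol: this step lies inside that span.

For a next step of this class computed alike: add the class's median to the barrier at M06-2X/def2-TZVP and allow for 1.3 kcal/mol: in eight of ten or more of these steps the sum lay that near the barrier at ωB97M-V/def2-TZVP.

For this step the sum is 68.8 kcal/mol and the barrier at ωB97M-V/def2-TZVP 69.4 kcal/mol: 0.6 kcal/mol apart, within the allowance; without the median added the miss is 1.4 kcal/mol; this step is one of the 256 steps counted.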